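`CCO[C@@H:7]1[CH:3]=[N:5][CH2:1]1>>CCO/[CH:7]=[CH:3]/[N:5]=[CH2:1]`

`CC(C)[C@H:7]1[CH:3]=[N:5][CH2:1]1>>CC(C)/[CH:7]=[CH:3]/[N:5]=[CH2:1]`

As drawn, from left to right, either reaction is a four-electron ring opening of a 1-azetine.

The single change between the two structures is the group on C7: the ethoxy member carries an ethoxy group there, bound through its oxygen, and the isopropyl member carries an isopropyl group, bound through carbon. Each reactant is a four-membered ring of three carbons and one nitrogen, with one carbon-nitrogen double bond in the ring. The ring atoms run in the order C7, C3, N5, C1, with the double bond between C3 and N5. In both members C7-C1 breaks. C7-C3 rises to a double bond, N5-C1 rises to a double bond, and C3-N5 drops to a single bond. The changed group stands directly on C7, an atom of the breaking bond. Each product is an open chain of these four atoms, with a methylene end at C1 and the changed group still on C7.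

The zero of both barriers is the reactant at its lowest located minimum; the geometries come from the gas phase for both media; the kind of energy and the level stay the same throughout: electronic energy, at B3LYP-D3(BJ)/def2-SVP; no lower barrier is named where the two lie within 1.0 kcal/mol.

For the ethoxy member the barrier in the gas phase is 25.0 kcal/mol, for the isopropyl member it is 33.2 kcal/mol: the two lie 8.2 kcal/mol apart, and the ethoxy member has the lower barrier.

In a conductor-like polarizable continuum model of toluene the barrier is 24.8 kcal/mol for the ethoxy member and 33.3 kcal/mol for the isopropyl member; the ethoxy member's is the lower by 8.5 kcal/mol.

The change from the gas phase to the conductor-like model of toluene moves the ethoxy member's barrier by -0.2 kcal/mol and the isopropyl member's by +0.1 kcal/mol; the isopropyl member's barrier less the ethoxy member's makes a gap of +8.2 kcal/mol before the change and of +8.5 kcal/mol after, a move of 0.3 kcal/mol.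

Taking the counted pairs of the class together, 399 pairs of 336 reactions, barriers move by 0.2 kcal/mol in the median, gaps by 0.2 kcal/mol, each taken without its sign; in eight of ten pairs the gap moves by 0.5 kcal/mol at most; of the 266 pairs whose gap is called in the gas phase, the order in the conductor-like model of toluene is the same in 256, the reverse in none and too close to call in 10; the count takes in this pair too.

As for a further pair of this class, carry the gap over from the gas phase to the conductor-like model of toluene unchanged and allow 0.5 kcal/mol, which covers eight cases of ten; a barrier by itself moves by 0.2 kcal/mol in the median, no further than a gap (0.2 kcal/mol); none of these numbers says how accurate the continuum model is.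

This pair's own move of the gap, 0.3 kcal/mol, lies within the 0.5 kcal/mol that covers eight cases of ten; the order of the two holds, with the ethoxy member the lower in the gas phase as in the conductor-like model of toluene.

How often such an estimate holds was counted on some computed cases of the class; for further cases it may hold less often.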